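The forecaster thought first of polarity on seeing the drawing `Clc1cccc([N:4]=[N+:8]=[N-:1])c1.CN(C)[CH:3]=[CH2:5]>>CN(C)[C@@H:3]1[N:1]=[N:8][N:4](c2cccc(Cl)c2)[CH2:5]1`. As drawn, from left to right, this step is a 1,3-dipolar cycloaddition of an azide to an alkene. Partner A is `[N-:1]=[N+:8]=[N:4]c1cccc(Cl)c1`, which bears N1, N4 and N8, and partner B is `[CH2:5]=[CH:3]N(C)C`, which bears C3 and C5.

Read from the drawing, N1 is the terminal nitrogen of the azide, N8 is its central nitrogen, and N4 is the nitrogen that carries the chlorophenyl ring. C3 carries the dimethylamino group, and C5 is the methylene end of the double bond. Two bonds form, N4-C5 and N1-C3, and they close a five-membered ring of C3, N1, N8, N4 and C5. In the product, N4 still bears the aryl ring and C3 still bears the dimethylamino group, while N1 and N8 are drawn with a double bond between them. N4-N8 and C5-C3 each drop to a single bond.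

From these structures one would expect the dimethylamino group to make C5 the nucleophilic end of the double bond. The forecaster reasoned that the chlorophenyl ring on N4 should pull density out of the azide. To the forecaster the two molecules looked well matched electronically, which should keep the barrier below that of an unactivated alkene. The forecaster inferred that the pairing of N4 with C5 should be the leading interaction and that N1-C3 should lag. It expected N4-C5 to be the shorter of the two forming bonds at the transition state and N1-C3 the longer. The forecaster reasoned that the step should release energy and that the forming bonds should still be far from their final lengths, so it judged the transition state to be early.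

The geometry of the saddle point comes next. The path has a single stage. The transition state on this path carries a single imaginary frequency of 369i cm-1. Turning to the motion along that mode, N4-C5 makes up 49% of the stretching of the two forming bonds in the imaginary mode, and N1-C3 makes up 51% of the stretching of the two forming bonds in the imaginary mode.

The optimised structure has an N4-C5 distance of 2.07 Å at the transition state. The forecast of 2.10 Å for N4-C5 came out 0.03 Å too long, which counts as a hit. The bond from the terminal nitrogen to the carbon bearing the dimethylamino group comes out with an N1-C3 distance of 2.21 Å. The forecast of 2.40 Å for N1-C3 came out 0.19 Å too long. For scale, the closed ring has an N4-C5 distance of 1.45 Å at the product end of the path and an N1-C3 distance of 1.50 Å.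

Lengths are one measure of the saddle point, and electron sharing between the atoms is another. By bond order is meant the Wiberg bond order in the IAO basis, by charge the IAO charge, at B3LYP-D3(BJ)/def2-SVP. In those terms the two new bonds stand at an N4-C5 bond order of 0.38 at the transition state and an N1-C3 bond order of 0.32. Within the azide and the alkene, the calculation has an N4-N8 bond order of 1.33, an N1-N8 bond order of 2.06 and a C5-C3 bond order of 1.43. N4-C5 has covered 39% of the way to its product bond order, and N1-C3 has covered 34% of the way to its product bond order. The two forming bonds have made 36% of their change in bond order on average. The blind forecast that the transition state would be early holds: the saddle point is early.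

What remains is the height of the step. The setting, unless another is named: free energy (low modes after Grimme, 1 atm), ωB97M-V/def2-TZVP//B3LYP-D3(BJ)/def2-SVP, the gas phase, with a barrier measured from the complex of the two partners. The electronic side of the climb can be taken apart into the cost of bending each partner and the interaction between them. The electronic distortion energy of partner A at B3LYP-D3(BJ)/def2-SVP in the gas phase, 27.0 kcal/mol, is larger than that of partner B, 8.0 kcal/mol. The 27.0 kcal/mol of electronic energy to distort partner A, the 8.0 kcal/mol of electronic energy to distort partner B and the electronic interaction energy of -19.3 kcal/mol between them add up to the barrier of 15.7 kcal/mol in electronic energy above the separated molecules at B3LYP-D3(BJ)/def2-SVP in the gas phase. The free-energy barrier from the complex closes the account. For this step the calculation arrives at a 29.2 kcal/mol barrier above the complex of the two partners, in free energy (low modes after Grimme, 1 atm) at ωB97M-V/def2-TZVP//B3LYP-D3(BJ)/def2-SVP in the gas phase. The blind forecast of 18.0 kcal/mol for the barrier in free energy (low modes after Grimme, 1 atm) above the complex of the two partners at ωB97M-V/def2-TZVP//B3LYP-D3(BJ)/def2-SVP in the gas phase came out 11.2 kcal/mol too low.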